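Take the two structures in front of you and look at what sits on the reacting atoms: `COC(=O)[N+:5](=[O:6])[O-:7].CO[C:3]#[CH:2]>>COC(=O)[N:5]1[O:6][CH:2]=[C:3](OC)[O:7]1`. On the left you have a nitro group, N5 with O6 and O7, and N5 is joined directly to the carbonyl carbon of a methyl ester. As drawn, N5 bears a formal plus charge, O7 bears a formal minus charge, and O6 is double-bonded to N5. What do you find on the other partner? A triple bond, C2-C3, with a hydrogen on C2 and a methoxy group on C3.

Now follow the labels across the arrow. Which atoms are newly joined? In the product O6 is bonded to C2, and O7 is bonded to C3. So O6-C2 and O7-C3 are the two new bonds, and every atom of both partners is still there on the right. What becomes of the old bonds? O6-N5 drops to a single bond. C2-C3, a triple bond as drawn, drops to a double bond. The drawn product shows no formal charges, and N5 carries three single bonds: to O6, to O7 and to the carbonyl carbon.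

What ring do you get? Walk round it: N5, O6, C2, C3, O7 and back to N5, a ring of five atoms. The ester group stays on N5, the methoxy group stays on C3 and the hydrogen stays on C2. So C3 now carries two oxygens, and C2 carries one oxygen and the hydrogen. O6-C2 and O7-C3 form in the same step, and at its transition state the reacting atoms form a ring of five atoms. How high is the barrier to that point?

Energies are electronic, at B3LYP-D3(BJ)/def2-SVP; the barrier is counted from the complex of the two partners; each number in a solvent rests on single points at the gas-phase geometries and is set against the gas phase; 0.5 kcal/mol or less counts as about the same. The calculation finds a barrier of 26.5 kcal/mol in the gas phase for this step. In acetonitrile the conductor-like model lowers the barrier by 0.1 kcal/mol and SMD raises it by 0.2 kcal/mol: both count as about the same as in the gas phase. In toluene the conductor-like model leaves the barrier unchanged to the tenth of a kcal/mol and SMD raises it by 0.2 kcal/mol: both count as about the same as in the gas phase. Acetonitrile and toluene leave the barrier about where the other does, 0.1 kcal/mol apart, both in the conductor-like model. The charges are IAO charges. The labelled atoms are C2 and C3 of the triple bond and N5, O6 and O7 of the nitro group, and at them O6-C2 and O7-C3 form, O6-N5 drops to a single bond and C2-C3 drops to a double bond. Signs aside, the labelled atoms bear 0.29 e less charge at the transition state than at the reactant end of the path. Of every 100 steps computed alike whose labelled atoms bear over 0.10 e less charge, signs aside, at the transition state, acetonitrile in the conductor-like model lowers the barrier in 31, leaves it about the same in 36 and raises it in 33: this step is one of the 36 with about the same barrier; in SMD acetonitrile leaves this step's barrier about the same.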